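`C1[CH2:9][CH:7]1[OH:6].O=[C:3]=[NH:2]`

In cyclopropanol a hydroxyl group, O6-H6, sits on C7 of a three-membered carbon ring, with the methylene carbon C9 bonded to C7; in isocyanic acid C3 lies between N2, which bears one hydrogen, and a doubly bonded oxygen: `C1[CH2:9][CH:7]1[OH:6].O=[C:3]=[NH:2]>>O=[C:3]([NH2:2])[CH2:9]C[CH:7]=[O:6]`.

The bonds that change in this step: a carbon-carbon bond forms, a hydrogen-nitrogen bond forms, a carbon-carbon bond breaks, a hydrogen-oxygen bond breaks, a carbon-oxygen single bond becomes a double bond and a carbon-nitrogen double bond becomes a single bond; the members of its class, steps that start from two molecules, drawn from a public data set and recomputed here, share this pattern. The sorting looks at the changing bonds and at which of them share an atom, at nothing beyond in the molecules; the members hold up to 10 non-hydrogen atoms.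

C7 carries one hydrogen beside O6, and its two ring neighbours are C9 and a methylene carbon that bears no label. C9 carries two hydrogens. C9-C7 breaks, which opens the ring, and C9-C3 forms, joining this ring carbon to the central carbon of the second molecule. O6-H6 breaks and N2-H6 forms in the same step, which puts the hydroxyl hydrogen on nitrogen. C7-O6 rises to a double bond, and C3-N2 drops to a single bond. At the saddle point C9, C3, N2, H6, O6 and C7 make up a ring of six atoms. The product is an open chain with a primary amide at one end and an aldehyde at the other: C3 now bears C9 and an amino group with two hydrogens on N2, and C7 bears a carbonyl oxygen, O6, and one hydrogen.

One level throughout, B3LYP-D3(BJ)/def2-SVP, geometries and harmonic frequencies included; 298.15 K, ideal gases at 1 atm each; in this class two molecules meet at the saddle point; each barrier is taken from the separated molecules. The Gibbs free energy of activation is the electronic barrier plus the changes in zero-point energy and thermal enthalpy, plus the entropy term, which is minus the temperature times the change in entropy. In free energy the barrier of this step reads 49.4 kcal/mol, in electronic energy 36.5 kcal/mol: they differ by the correction, +12.9 kcal/mol. By itself the entropy term is +12.3 kcal/mol: two molecules that moved freely are one unit at the saddle point, and that motion is now vibration. Counted over 129 of the class's steps, the correction has a median of +11.1 kcal/mol; the middle four fifths reach from +9.9 kcal/mol to +12.4 kcal/mol; the step told here lies over that range. On a further step of the class add 11.1 kcal/mol to the electronic barrier and keep a margin of 1.3 kcal/mol: that held in at least four of five counted steps. For this step the sum is 47.6 kcal/mol, the computed barrier 49.4 kcal/mol: a gap of 1.8 kcal/mol, outside the margin.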